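`CC[C:8](CC)=[CH:6][CH2:7][N:5]=[N+:2]=[N-:4]`

N4-C8 forms and N5-C7 breaks in the labelled reaction `CC[C:8](CC)=[CH:6][CH2:7][N:5]=[N+:2]=[N-:4]>>CC[C:8](CC)([CH:6]=[CH2:7])[N:4]=[N+:2]=[N-:5]`. As drawn, from left to right, this step is a [3,3]-sigmatropic shift of an allylic azide (Winstein rearrangement).

The reactant is an open-chain molecule whose carbon-carbon double bond is C6-C8. C8 carries two ethyl groups and no hydrogen. C6 carries one hydrogen and the methylene carbon C7. C7 carries two hydrogens and the azide group, attached through N5. That azide group is a line of three nitrogen atoms, N5, N2 and N4, with N2 in the middle. As drawn, N2 bears a formal positive charge, N4 at the free end bears a formal negative charge, and N5 bears no formal charge. Read along the reactant, the atoms N4, N2, N5, C7, C6 and C8 stand in one unbranched line, and the new bond joins the two ends of that line.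

Four bonds of this line change as drawn: N4-C8 forms, N5-C7 breaks, C7-C6 rises to a double bond, and C6-C8 drops to a single bond. N5-N2 and N2-N4 are drawn as double bonds on both sides of the reaction. The two ethyl groups on C8 take no part in the drawn changes. In the product, C8 bears the two ethyl groups, a vinyl group made of C6 and its methylene end C7, and the azide group, now attached through N4. N5 is the free end of the azide group and bears the formal negative charge.

Both barriers are electronic energies in the gas phase, counted from the reactant at its lowest located minimum, on geometries from B3LYP-D3(BJ)/def2-SVP. This step's barrier reads 23.0 kcal/mol at B3LYP-D3(BJ)/def2-SVP and 25.0 kcal/mol at ωB97M-V/def2-TZVP, a move by +2.0 kcal/mol. Its class, 54 steps computed alike, has a median of +2.5 kcal/mol for that change, with eight of ten from +2.2 kcal/mol to +3.3 kcal/mol: this step lies under the lower end of that span. Add the class's median to a barrier at B3LYP-D3(BJ)/def2-SVP: in eight of ten or more of these steps the sum lay within 0.8 kcal/mol of the barrier at ωB97M-V/def2-TZVP; on a next step of the class allow for as much. On this step itself 23.0 kcal/mol with the median added gives 25.5 kcal/mol, 0.5 kcal/mol from the 25.0 kcal/mol at ωB97M-V/def2-TZVP: within that allowance; the allowance is the longer of the span's two sides, so a step beyond the span's nearer end can still lie within the allowance; taken as it is, the barrier at B3LYP-D3(BJ)/def2-SVP misses that at ωB97M-V/def2-TZVP by 2.0 kcal/mol; this step is itself among the 54 steps counted.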